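I start with what the forecaster could see. It had the drawn structures, the list of bonds that change, the level and the medium. It had no number from the calculation. I take the same view for a moment and read the reactant, `CO[C:2](=[CH2:6])[O:8][CH2:7]/[CH:5]=[CH:3]/F`.

C2 carries a methoxy group, a double bond to C6 and a single bond to O8. O8 is joined to C7. From C7 the chain goes to C5 and then to C3. C3 bears the fluorine. The product is `CO[C:2]([CH2:6][C@@H:3](F)[CH:5]=[CH2:7])=[O:8]`. C6-C3 forms. O8-C7 breaks. C2-O8 rises to a double bond, and C6-C2 drops to a single bond. C7-C5 rises to a double bond, and C5-C3 drops to a single bond. The reacting atoms C6, C2, O8, C7, C5 and C3 make a ring of six atoms at the saddle point, in the boat shape.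

Now the forecast. The forecaster reasoned that the methoxy group on C2 feeds the growing carbonyl and makes the bond to O8 easier to loosen. It therefore expected O8-C7 to be stretched beyond its normal length, and it expected C6-C3 to be still long. The forecaster thought that the fluorine pulls electron density from C3. That should help C3 accept C6 and should keep the distance from becoming excessively long. For the energy, the forecaster assumed a value for a chair path and expected the boat to cost a penalty on top of it. For the look of the saddle point, it expected both bond events to stand at comparable progress.

I go on to the calculation, geometry before energy. I take the new carbon-carbon contact, and the optimised saddle point has a C6-C3 distance of 2.52 Å at the transition state. On that length, the forecast of 2.30 Å for C6-C3 was 0.22 Å too short. Next I take the bond to oxygen. The same structure shows an O8-C7 distance of 1.89 Å. The forecast of 2.00 Å for O8-C7 was 0.11 Å too long, which counts as a hit.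

How high is the climb? I fix the convention: what follows is electronic energy with zero-point energy at B3LYP-D3(BJ)/def2-TZVP on geometries from B3LYP-D3(BJ)/def2-SVP in the gas phase wherever nothing else is named, with each barrier counted from the reactant at its lowest located minimum. The calculation finds a 19.1 kcal/mol barrier in electronic energy with zero-point energy above the reactant at its lowest located minimum at B3LYP-D3(BJ)/def2-TZVP//B3LYP-D3(BJ)/def2-SVP in the gas phase. For this energy, the blind forecast of 29.0 kcal/mol for the barrier in electronic energy with zero-point energy above the reactant at its lowest located minimum at B3LYP-D3(BJ)/def2-TZVP//B3LYP-D3(BJ)/def2-SVP in the gas phase was 9.9 kcal/mol too high.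

How far have the two bonds come? One note on terms: charges are IAO charges and bond orders are Wiberg bond orders in the IAO basis, at B3LYP-D3(BJ)/def2-SVP. For the new bond, C6-C3 has covered 24% of the way to its product bond order at the transition state. For the old one, O8-C7 has covered 51% of the way to its product bond order. The two bond events thus stand further apart in progress than the forecaster expected, with O8-C7 ahead. I also note that on average the two forming and breaking bonds stand at 38% of their change in bond order. Where the saddle point lies on the path: the blind forecast that the transition state would be central does not hold: the saddle point is early.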